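`[F:1][C:9][F:7].CC(C)(c1ccc(Cl)cc1)[C:2]#[CH:6]`

Start with what the drawing itself shows. C9 carries two fluorine atoms and its two remaining valences are open. C6 carries one hydrogen, and C2 carries a carbon that holds two methyl groups and a chlorophenyl ring. The reaction as drawn is `[F:1][C:9][F:7].CC(C)(c1ccc(Cl)cc1)[C:2]#[CH:6]>>CC(C)(c1ccc(Cl)cc1)[C:2]1=[CH:6][C@:9]1([F:1])[F:7]`. As drawn, from left to right, this step is an addition of a singlet carbene to an alkyne (a cyclopropene forms). Two bonds form, C9-C6 and C9-C2. The product holds a three-membered ring.

What could be argued before any calculation? The forecaster reasoned that the fluorine lone pairs fed the empty orbital of the carbene. It reasoned that part of this stabilisation would be given up as the new bonds formed, which should raise the barrier. The alkyl group on C2 should help a little. Alkynes were thought to be poorer partners than alkenes for an electrophilic carbene. On the energy of the whole step, the forecaster reasoned that two new sigma bonds would outweigh the loss of one pi bond. It argued that the new ring and the lost fluorine stabilisation would take back part of that gain. The step should run downhill by less than a carbene addition to an alkene would.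

A barrier means nothing until its terms are fixed. Unless something else is named, an energy here is an electronic energy at ωB97M-V/def2-TZVP on geometries from B3LYP-D3(BJ)/def2-SVP in the gas phase, and a barrier is counted from the separated molecules. On these terms the calculation finds a barrier of 12.2 kcal/mol in electronic energy above the separated molecules at ωB97M-V/def2-TZVP//B3LYP-D3(BJ)/def2-SVP in the gas phase. The blind forecast of 13.0 kcal/mol for the barrier in electronic energy above the separated molecules at ωB97M-V/def2-TZVP//B3LYP-D3(BJ)/def2-SVP in the gas phase lies 0.8 kcal/mol over the calculated value and counts as a hit.

But what kind of energy is that? The bare electronic figure is only the starting point. Next comes a barrier of 12.9 kcal/mol in electronic energy with zero-point energy above the separated molecules at ωB97M-V/def2-TZVP//B3LYP-D3(BJ)/def2-SVP in the gas phase. Then there is a barrier of 12.5 kcal/mol in enthalpy above the separated molecules at ωB97M-V/def2-TZVP//B3LYP-D3(BJ)/def2-SVP in the gas phase. The free energy of activation is the free-energy difference between the saddle point and the separated reactants at a given temperature and standard state, the quantity on which a rate constant depends. For that quantity the calculation has a barrier of 24.0 kcal/mol in free energy (harmonic, 1 atm) above the separated molecules at ωB97M-V/def2-TZVP//B3LYP-D3(BJ)/def2-SVP in the gas phase. How are the low modes treated? The alternative treatment yields a barrier of 25.0 kcal/mol in free energy (low modes after Grimme, 1 atm) above the separated molecules at ωB97M-V/def2-TZVP//B3LYP-D3(BJ)/def2-SVP in the gas phase. And the standard state? Changing it leaves a barrier of 23.1 kcal/mol in free energy (low modes after Grimme, 1 M) above the separated molecules at ωB97M-V/def2-TZVP//B3LYP-D3(BJ)/def2-SVP in the gas phase. Its harmonic counterpart is a barrier of 22.1 kcal/mol in free energy (harmonic, 1 M) above the separated molecules at ωB97M-V/def2-TZVP//B3LYP-D3(BJ)/def2-SVP in the gas phase.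

Does the figure depend on the functional? With the saddle point and the minima on both sides kept as optimised at B3LYP-D3(BJ)/def2-SVP, the barrier in electronic energy above the separated molecules in the gas phase comes to 5.7 kcal/mol at B3LYP-D3(BJ)/def2-SVP, 10.4 kcal/mol at M06-2X/def2-TZVP, 6.1 kcal/mol at PBE0-D3(BJ)/def2-TZVP, 11.6 kcal/mol at ωB97X-D/def2-TZVP and 12.2 kcal/mol at ωB97M-V/def2-TZVP. What does each shift amount to? Set against B3LYP-D3(BJ)/def2-SVP, M06-2X/def2-TZVP//B3LYP-D3(BJ)/def2-SVP raises the barrier, counted from the separated molecules, by 4.7 kcal/mol, both in electronic energy in the gas phase. Likewise, set against B3LYP-D3(BJ)/def2-SVP, ωB97X-D/def2-TZVP//B3LYP-D3(BJ)/def2-SVP raises the barrier, counted from the separated molecules, by 5.9 kcal/mol, both in electronic energy in the gas phase. Finally, set against B3LYP-D3(BJ)/def2-SVP, PBE0-D3(BJ)/def2-TZVP//B3LYP-D3(BJ)/def2-SVP moves the barrier, counted from the separated molecules, by 0.4 kcal/mol, which counts as about the same, both in electronic energy in the gas phase.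

What does a surrounding medium do? Going from the gas phase to a conductor-like polarizable continuum model of acetonitrile at B3LYP-D3(BJ)/def2-SVP, in electronic energy, raises the barrier, counted from the separated molecules, by 1.2 kcal/mol, while going from the gas phase to the SMD (solvation model based on density) continuum model of acetonitrile at B3LYP-D3(BJ)/def2-SVP, in electronic energy, moves the barrier, counted from the separated molecules, by 1.0 kcal/mol, which counts as about the same. For the other solvent, going from the gas phase to a conductor-like polarizable continuum model of toluene at B3LYP-D3(BJ)/def2-SVP, in electronic energy, moves the barrier, counted from the separated molecules, by 0.7 kcal/mol, which counts as about the same, while going from the gas phase to the SMD (solvation model based on density) continuum model of toluene at B3LYP-D3(BJ)/def2-SVP, in electronic energy, lowers the barrier, counted from the separated molecules, by 1.6 kcal/mol.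

Where does the step lead? The path closes with a -48.5 kcal/mol reaction energy in electronic energy between the minima at the two ends of the path at ωB97M-V/def2-TZVP//B3LYP-D3(BJ)/def2-SVP in the gas phase. The calculation also holds a -50.8 kcal/mol reaction energy in electronic energy between the separate, relaxed molecules of the two sides at ωB97M-V/def2-TZVP//B3LYP-D3(BJ)/def2-SVP in the gas phase. Beside these stands a -53.7 kcal/mol reaction energy in electronic energy between the minima at the two ends of the path at B3LYP-D3(BJ)/def2-SVP in the gas phase. The blind forecast of -32.0 kcal/mol for the reaction energy in electronic energy between the separate, relaxed molecules of the two sides at ωB97M-V/def2-TZVP//B3LYP-D3(BJ)/def2-SVP in the gas phase lies 18.8 kcal/mol over the calculated value.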